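`COC(=O)Oc1cccc[c:6]1[N+:4]#[C-:5]`

C6-C5 forms in the reaction `COC(=O)Oc1cccc[c:6]1[N+:4]#[C-:5]>>COC(=O)Oc1cccc[c:6]1[C:5]#[N:4]`. C6-N4 breaks in the same reaction. As drawn, from left to right, this step is a rearrangement of an isocyanide to a nitrile. Both bonds of the change meet at C6, a carbon of the benzene ring. The reactant carries two substituents on neighbouring ring carbons, and the other four ring carbons bear hydrogen. One substituent is the isocyano group. Its nitrogen, N4, is attached to the ring at C6 and carries a formal positive charge. A triple bond joins N4 to the terminal carbon C5, which carries a formal negative charge and bears no further substituent. The other substituent is a methyl carbonate group, attached through an oxygen atom to the ring carbon next to C6. Within that group a central carbon holds three oxygen atoms: a doubly bonded one, the one that links it to the ring, and one that links it to the methyl group. None of the bonds of this group changes in the reaction as drawn, and the same is true of the bonds of the ring itself. The triple bond between the two atoms of the isocyano group stands on both sides of the arrow. One molecule enters and one leaves, and the two are isomers. In the product, the new C6-C5 bond makes C5 the carbon of a cyano group, bonded to the ring on one side and triply bonded to N4 on the other. N4 is now the terminal atom, and the product is drawn with no formal charges. Both barriers count from the reactant at its lowest located minimum, at B3LYP-D3(BJ)/def2-SVP in the gas phase, with geometries and harmonic frequencies of that level; in this class one molecule passes through the saddle point. Vibrations keep half a quantum each even at absolute zero: the zero-point energy; its change on the way to the saddle point goes into the barrier. In electronic energy 42.3 kcal/mol, with zero-point energy 40.7 kcal/mol: this reaction's correction comes to -1.6 kcal/mol. 192 reactions of the class are counted: their median correction is -1.6 kcal/mol, and four of five run from -1.8 kcal/mol to -1.6 kcal/mol. Among these reactions a correction of -1.6 kcal/mol brought the electronic barrier to the one with zero-point energy, within a margin of 0.2 kcal/mol, in at least four cases in five. For this reaction the median correction gives 40.7 kcal/mol, the computed barrier 40.7 kcal/mol: a gap of 0.0 kcal/mol, inside the margin.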